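Here is the molecule: `Nc1ncnc2c1c(-c1ccc(Oc3ccccc3)cc1)nn2[C@@H]1C[CH2:1][N:2]([C:4]([CH2:5]N)=[O:6])[CH2:3]1`. Start at the far end, at the phenyl ring of the phenoxy group. An oxygen links it to another benzene ring, and that ring sits on the pyrazole half of a fused pyrazolopyrimidine, whose pyrimidine half carries an amino group. A pyrazole nitrogen holds the pyrrolidine ring, and the pyrrolidine nitrogen, N2, is your goal. On N2 sits the carbonyl carbon C4, which bears O6 and C5, a methylene with a free amino group. What moves here? The motion is a turn about the bond from carbon to nitrogen of a tertiary amide. On one end of that bond stand O6 and C5, on the other C1 and C3. OrbMol v2 (a neural network potential) supplied coordinates and energies. C3 leads straight to the ring carbon holding the heterocycle, while C1 reaches it through a further methylene. Which of them faces O6? In the starting form C1 stands on the side of O6, and in the final form C3 does. How do the angles run? In the starting form the dihedral angle O6-C4-N2-C1 is about 5°, at the top of the barrier 60°, in the final form about 180°. The torsion angle O6-C4-N2-C3 is about 180° in the starting form, -62° at the top of the barrier and about 0° in the final form. And how does the crest look? At the top of the barrier C1 and C3 straddle the carbonyl plane and lean toward O6. What becomes of N2? At the top of the barrier the angle sum at N2 comes to about 335°; it is 360° in the starting form and 360° in the final form. What of the bond itself? C4-N2 is 1.35 Å in the starting form, 1.44 Å at the top of the barrier and 1.35 Å in the final form. And the carbonyl group? C4-O6 goes from 1.22 Å through 1.20 Å at the top of the barrier to 1.22 Å. C4-C5 reads 1.51 Å at the top of the barrier, against 1.53 Å in the starting form and 1.53 Å in the final form. Now for the energies. Gas-phase electronic energy is meant, measured from the starting form, except where stated. The path crosses a 17.2 kcal/mol barrier in electronic energy. The barrier belongs to one starting conformer. Your companion figure is 17.4 kcal/mol as the free energy of activation at 298 K and one atmosphere (low modes after Grimme). Is there another route? Only one of the two paths over the top was calculated. Where does the path end? The end lies at 0.4 kcal/mol in electronic energy against the start, which counts as level. In free energy at 298 K, end minus start is 0.6 kcal/mol. OrbMol v2 approximates ωB97M-V in def2-TZVPD.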